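At the reactant end of the path, before any bond has started to change, there are two molecules, and the reaction as drawn joins them into one: `Cl[C:9]#[N+:5][N-:4]c1ccccc1.C[C:6]#[C:8]C=O>>C[c:6]1[c:9](Cl)[n:5][n:4](-c2ccccc2)[c:8]1C=O`. The step drawn here, read from left to right, is a 1,3-dipolar cycloaddition of a nitrile imine to an alkyne.

What is the nitrile imine here? It is `Cl[C:9]#[N+:5][N-:4]c1ccccc1`, built on a chain of three atoms: C9, N5 and N4. C9 is joined to N5 by a triple bond, and N5 is joined to N4 by a single bond. N5 carries the formal positive charge and N4 the formal negative charge.

What stands on that chain? A chlorine atom sits on C9, the carbon end. A phenyl ring sits on N4, the nitrogen end. N5, the middle atom, bears no group.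

What is the alkyne? It is `C[C:6]#[C:8]C=O`, and its triple bond joins C6 to C8. C6 bears a methyl group. C8 bears a formyl group, so the two alkyne carbons carry different groups.

Which bonds form? Two do, in the same step. C9-C6 forms between the carbon end of the chain and the carbon that bears the methyl group. N4-C8 forms between the nitrogen end of the chain and the carbon that bears the formyl group.

Does any bond break? None does, and every atom stays joined to its old neighbours. C9-N5 and C6-C8, both drawn triple in the reactants, stand in the product as bonds of its ring. N5-N4 stands in that ring as well.

What comes out at the other end of the path? The product is `C[c:6]1[c:9](Cl)[n:5][n:4](-c2ccccc2)[c:8]1C=O`, a pyrazole with a five-membered ring. Going round that ring, the atoms are C6, C9, N5, N4 and C8, and C8 closes back onto C6. Each group stays on the atom that bore it in the reactants: methyl on C6, chlorine on C9, phenyl on N4 and formyl on C8. The chlorine and the methyl group now stand on neighbouring ring atoms, and so do the methyl and the formyl groups.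

What lies between the two ends? At the saddle point the reacting atoms form a ring of five atoms, with the two new bonds still open to measure. How far have those two bonds come there, and where does that stand among steps of the same class?

At B3LYP-D3(BJ)/def2-SVP in the gas phase: electronic energies, counted from the complex of the two partners; a bond's progress is the share made of its change in Wiberg bond order between the path's two ends. 4.2 kcal/mol up to the saddle point, -105.0 kcal/mol from end to end of the path. The saddle point in numbers: C9-C6 2.31 Å (bond order 0.21) and N4-C8 2.71 Å (bond order 0.09).

On the mean the two forming bonds have come 11% of their way at the saddle point; the 149 steps of its class computed alike show a median of 15%, eight of ten between 13% and 17%: this step lies under the lower end of that span. Cut in two at their median reaction energy, -107.9 kcal/mol, these steps part so: the more downhill half has its saddle points at a median of 14%, the other half at 16%: 2 points apart, the more downhill half the less far along, but step by step the tie is weak (a correlation of +0.44 between reaction energy and progress; under +0.50): in this class the two halves do not part clearly; this step is of the less downhill half. Three classes, computed alike and ordered by their median reaction energies, each with that median and, behind it, the median of how far the bonds have come at its saddle points: this step's own class, 149 steps: -107.9 kcal/mol, 15%; 434 steps of the kind a 1,3-dipolar cycloaddition of an azide to an alkene: -21.0 kcal/mol, 35%; 49 steps of the kind a loss of carbon monoxide from a pyrrole-2,3-dione to an imidoylketene: +39.7 kcal/mol, 75%. A next step of this step's class has 2 points to allow for around the class's median: eight of ten or more of its steps keep within that. At the more reliable ωB97M-V/def2-TZVP the median reaction energy for the loss of carbon monoxide from a pyrrole-2,3-dione to an imidoylketene would be about +31 kcal/mol in place of +39.7 kcal/mol.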